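Picture somebody who sees only two drawn structures. The forecaster thought at once of a dipole of three atoms adding across a triple bond. Before we follow that thought, you need the names: partner A is `[O-:2][N+:4]#[C:8]Br`, which bears O2, N4 and C8, and partner B is `CC[C:1]#[C:5]C(=O)OC`, which bears C1 and C5. The whole change reads `Br[C:8]#[N+:4][O-:2].CC[C:1]#[C:5]C(=O)OC>>CC[c:1]1[o:2][n:4][c:8](Br)[c:5]1C(=O)OC`.

What can you read off the drawing yourself? C8 carries the bromine. C5 carries the ester group, and C1 carries the ethyl group. The bond C8-C5 forms and the bond O2-C1 forms, so a ring closes. The product is a ring of five atoms, with one oxygen and one nitrogen in it.

Now the forecaster's reasoning. It reasoned that the ester group would pull electron density out of the triple bond. The forecaster mistook the carbon end of the dipole for its more nucleophilic end, which in a nitrile oxide like partner A is the oxygen. The carbon-carbon contact was therefore expected to be the shorter of the two at the transition state. By the same mistake, the oxygen was thought to be the less nucleophilic end, so its contact to C1 should be the longer one. The forecaster argued that the bromine would sharpen the electronic match between the two molecules, and it reasoned that this would keep the climb from growing. It expected a strong release of energy, since two pi bonds would be traded for two sigma bonds. From that release the forecaster inferred that the transition state should come early, with both new contacts expected to be still long.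

That is all one has without a computer. What does the optimised saddle point look like? The reacting atoms form a ring of five atoms there. Take the carbon-carbon contact to begin with: the calculation finds a C8-C5 distance of 2.30 Å at the transition state. On this length, the forecast of 2.20 Å for C8-C5 is 0.10 Å shorter than the calculated value and counts as a hit. For comparison, the finished ring has a C8-C5 distance of 1.44 Å at the product end of the path.

And the oxygen side? The same structure has an O2-C1 distance of 2.31 Å at the transition state. The forecast of 2.45 Å for O2-C1 is 0.14 Å longer than the calculated value and counts as a hit. In the finished ring you find an O2-C1 distance of 1.34 Å at the product end of the path.

Lengths tell you where the atoms stand; how much bonding is there already? One convention is needed here: by bond order is meant the Wiberg bond order in the IAO basis, at B3LYP-D3(BJ)/def2-SVP. In that measure the bond order of C8-C5 at the transition state, 0.22, and that of O2-C1, 0.19, are about the same. The old multiple bonds can be asked the same question, and the computed structure has a bond order of 2.10 for C8-N4 at the transition state and a bond order of 2.50 for C5-C1. The two forming bonds have made 17% of their change in bond order on average. Where on the path does that put the saddle point? As to its position, the blind forecast that the transition state would be early holds: this is an early transition state.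

Only the energies remain. You must know what is being counted, and from where: the level is ωB97M-V/def2-TZVP//B3LYP-D3(BJ)/def2-SVP in the gas phase and the energies are given in electronic energy, unless something else is named; a barrier is counted from the separated molecules. How much does the closing of the ring release? The computed answer is a reaction energy in electronic energy between the separate, relaxed molecules of the two sides at ωB97M-V/def2-TZVP//B3LYP-D3(BJ)/def2-SVP in the gas phase that comes to -97.3 kcal/mol.

How high is the climb, and what is it made of? At the level of the geometry, the 13.9 kcal/mol of electronic energy to distort partner A, the 5.8 kcal/mol of electronic energy to distort partner B and the electronic interaction energy of -13.9 kcal/mol between them add up to the barrier of 5.8 kcal/mol in electronic energy above the separated molecules at B3LYP-D3(BJ)/def2-SVP in the gas phase. The better energy on the same geometry yields a barrier of 9.8 kcal/mol in electronic energy above the separated molecules at ωB97M-V/def2-TZVP//B3LYP-D3(BJ)/def2-SVP in the gas phase. Against this number, the blind forecast of 12.0 kcal/mol for the barrier in electronic energy above the separated molecules at ωB97M-V/def2-TZVP//B3LYP-D3(BJ)/def2-SVP in the gas phase lies 2.2 kcal/mol over the calculated value.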